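`[H]/[N:5]=[CH:7]/C[C:1](C)([OH:2])[CH:8](C)O`

A: Read the change off the labels. C8-C7 forms and N5-H2 forms; C8-C1 breaks and O2-H2 breaks. C1-O2 rises to a double bond, and C7-N5 drops to a single bond.

B: Show me the two ends.

A: The reactant is `[H]/[N:5]=[CH:7]/C[C:1](C)([OH:2])[CH:8](C)O` and the product is `C[CH:8](O)[CH:7](C[C:1](C)=[O:2])[NH2:5]`. C1 carries the hydroxyl group with O2 and H2, a methyl group, the methylene link toward C7, and C8. C8 carries its own methyl and hydroxyl groups and takes them along.

B: So the carbon group on C8 leaves C1 and ends on the imine carbon C7, while H2 passes from O2 to N5. What is left at C1 is a ketone, and N5 becomes an amine nitrogen. How are the reacting atoms arranged at the saddle point?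

A: There they form a ring of six atoms.

B: Where do the structures come from?

A: The saddle point and the minima on both sides of it were optimised at B3LYP-D3(BJ)/def2-SVP in the gas phase. The other levels are single points on those structures.

B: Then two things are open. How high is the barrier at each level? And how does the reaction energy come out at each?

A: The convention comes ahead of any energy: what follows is electronic energy at B3LYP-D3(BJ)/def2-SVP in the gas phase wherever nothing else is named, with each barrier counted from the minimum at the reactant end of the path.

B: Now the barriers.

A: For this saddle point, keeping the structures of the saddle point and of the minima on both sides as B3LYP-D3(BJ)/def2-SVP gave them, the barrier in electronic energy above the minimum at the reactant end of the path in the gas phase is 58.4 kcal/mol at B3LYP-D3(BJ)/def2-SVP, 59.7 kcal/mol at B3LYP/def2-SVP, 66.9 kcal/mol at M06-2X/def2-TZVP and 66.7 kcal/mol at ωB97M-V/def2-TZVP.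

B: And the reaction energies, in the same order of levels?

A: At the level of the geometry, the step has a -10.5 kcal/mol reaction energy in electronic energy between the minima at the two ends of the path at B3LYP-D3(BJ)/def2-SVP in the gas phase. With the dispersion term left off, the result is a -11.5 kcal/mol reaction energy in electronic energy between the minima at the two ends of the path at B3LYP/def2-SVP//B3LYP-D3(BJ)/def2-SVP in the gas phase. The third level yields a -9.1 kcal/mol reaction energy in electronic energy between the minima at the two ends of the path at M06-2X/def2-TZVP//B3LYP-D3(BJ)/def2-SVP in the gas phase. The fourth yields a -10.0 kcal/mol reaction energy in electronic energy between the minima at the two ends of the path at ωB97M-V/def2-TZVP//B3LYP-D3(BJ)/def2-SVP in the gas phase.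

B: What remains is each barrier set against that of the geometry's own level.

A: To begin, in electronic energy in the gas phase, the change from B3LYP-D3(BJ)/def2-SVP to B3LYP/def2-SVP//B3LYP-D3(BJ)/def2-SVP raises the barrier, counted from the minimum at the reactant end of the path, by 1.4 kcal/mol.

B: Next level.

A: Here, in electronic energy in the gas phase, the change from B3LYP-D3(BJ)/def2-SVP to M06-2X/def2-TZVP//B3LYP-D3(BJ)/def2-SVP raises the barrier, counted from the minimum at the reactant end of the path, by 8.6 kcal/mol.

B: And the remaining one?

A: There, in electronic energy in the gas phase, the change from B3LYP-D3(BJ)/def2-SVP to ωB97M-V/def2-TZVP//B3LYP-D3(BJ)/def2-SVP raises the barrier, counted from the minimum at the reactant end of the path, by 8.4 kcal/mol.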